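`C/[N:7]=[N+:6](\C)[N-:2]C(=O)C(F)(F)F.c1cc([C:8]#[CH:4])co1>>C[N:7]1[N:6](C)[N:2](C(=O)C(F)(F)F)[C:8](c2ccoc2)=[CH:4]1`

`COC(=O)[N-:2]/[N+:6](C)=[N:7]/C.c1cc([C:8]#[CH:4])co1>>COC(=O)[N:2]1[N:6](C)[N:7](C)[CH:4]=[C:8]1c1ccoc1`

Each of the two reactions drawn here, read from left to right, is a 1,3-dipolar cycloaddition of an azimine to an alkyne.

The alkyne is common to the trifluoroacetyl member and the methoxycarbonyl member: an ethynyl group on a furan ring, with the terminal carbon C4 bearing a hydrogen and the inner carbon C8 bonded to the ring. The azimine chain also has the same core in both. Its three nitrogens run N7, N6, N2; N7 and N6 each carry a methyl group and are joined by a double bond, N6 bears the formal positive charge, and N2 bears the formal negative charge. In both reactions two bonds form, N7-C4 and N2-C8, so the two ends of the chain close onto the two ends of the alkyne. N7-N6 drops to a single bond and C4-C8 drops to a double bond; as drawn, no bond breaks. The one group that is changed stands on N2, an atom that takes up one of the new bonds. In the trifluoroacetyl member, N2 carries a carbonyl carbon bonded to a trifluoromethyl group; in the methoxycarbonyl member, N2 carries a carbonyl carbon bonded to a methoxy oxygen. Each product is a neutral five-membered ring of N2, N6, N7, C4 and C8, with a double bond between C4 and C8, the furan ring on C8, a hydrogen on C4 and the member's own group on N2.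

Both members' barriers are counted from the separated molecules; at 1.0 kcal/mol or less a gap counts as too close to call; the geometries come from B3LYP-D3(BJ)/def2-SVP for both levels; the barriers are given in electronic energy, in the gas phase. At B3LYP-D3(BJ)/def2-SVP, the trifluoroacetyl member has a barrier of 6.7 kcal/mol and the methoxycarbonyl member one of 5.3 kcal/mol, a gap of 1.4 kcal/mol with the methoxycarbonyl member as the lower. The barriers at ωB97M-V/def2-TZVP are 15.8 kcal/mol for the trifluoroacetyl member and 11.1 kcal/mol for the methoxycarbonyl member, a gap of 4.7 kcal/mol with the methoxycarbonyl member as the lower. From B3LYP-D3(BJ)/def2-SVP to ωB97M-V/def2-TZVP the trifluoroacetyl member's barrier moves by +9.1 kcal/mol and the methoxycarbonyl member's by +5.8 kcal/mol; taken as the methoxycarbonyl member's barrier less the trifluoroacetyl member's, the gap is -1.4 kcal/mol at B3LYP-D3(BJ)/def2-SVP and -4.7 kcal/mol at ωB97M-V/def2-TZVP, a move of 3.3 kcal/mol. Over 354 counted pairs, made of 297 reactions of this class, by size, the median move is 6.0 kcal/mol for a barrier and 0.5 kcal/mol for a gap, and eight gaps of ten move by 1.6 kcal/mol or less; taken over the 213 pairs whose gap is called at B3LYP-D3(BJ)/def2-SVP: the same order at ωB97M-V/def2-TZVP in 187, the other order in 1, too close to call in 25; this pair is one of those counted. Turning to a further pair of the class, the gap at B3LYP-D3(BJ)/def2-SVP carries over to ωB97M-V/def2-TZVP as it is, within 1.6 kcal/mol in eight cases of ten; a single barrier is another matter: its median move, 6.0 kcal/mol, is at least twice the gap's, 0.5 kcal/mol; what is counted is what the change of level does to a pair's gap, not the error of either level. With 3.3 kcal/mol, the move of this pair's gap lies beyond the allowance of 1.6 kcal/mol; the methoxycarbonyl member has the lower barrier at B3LYP-D3(BJ)/def2-SVP and at ωB97M-V/def2-TZVP alike: the order holds.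

How often such an estimate holds was counted on some computed cases of the class; for further cases it may hold less often.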